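`C=[CH:6][CH2:3][C:1](C)(C)[NH:9]O`

Which bonds change when this one molecule splits into two? The ring of atoms in which they change holds four reacting atoms at the saddle point, C1, C3, C6 and N9, in the reaction `C=[CH:6][CH2:3][C:1](C)(C)[NH:9]O>>C[C:1](C)=[CH2:3].C=[CH:6][NH:9]O`. The steps of one class all share one pattern of changing bonds between the same elements; in this step a carbon-nitrogen bond forms, a carbon-carbon bond breaks, a carbon-nitrogen bond breaks and a carbon-carbon single bond becomes a double bond; the members are steps that start from one molecule, taken from two public data sets and computed anew. The class takes in which changing bonds share an atom and leaves out all else in a structure; in size the members go up to 10 non-hydrogen atoms.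

The reactant `C=[CH:6][CH2:3][C:1](C)(C)[NH:9]O` is an open chain. C1 bears two methyl groups, the methylene carbon C3 and the nitrogen N9. N9 carries one hydrogen and a hydroxyl group. C3 has two hydrogens and links C1 to C6. C6 bears one hydrogen and is the inner carbon of a vinyl group, double-bonded to a terminal methylene carbon. In this step C3-C6 breaks, and C1-N9 breaks as well. C1-C3 rises to a double bond, and the first product is `[CH2:3]=[C:1](C)C`, where C3 is now a methylene end and C1 is a doubly bonded carbon bearing the two methyl groups. N9-C6 forms, and the second product is `C=[CH:6][NH:9]O`, where C6 now bears the nitrogen in place of C3, and N9 is bonded to C6 in place of C1.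

B3LYP-D3(BJ)/def2-SVP, gas phase, for energies, geometries and harmonic frequencies alike; in this class one molecule passes through the saddle point, and both barriers count from the minimum at the reactant end of the path. A barrier with zero-point energy is the electronic barrier plus the change in the energy that vibrations retain at absolute zero. This step's barrier goes from 73.7 kcal/mol in electronic energy to 71.1 kcal/mol with zero-point energy: by -2.6 kcal/mol. Over 387 counted steps of the class: a median correction of -2.6 kcal/mol, -3.4 kcal/mol to -1.6 kcal/mol for four in five; this step's correction lies inside that range. To estimate a further step of this class, take 2.6 kcal/mol off its electronic barrier and expect to be within 1.0 kcal/mol, as for at least four in five counted steps. Here: 73.7 kcal/mol less 2.6 kcal/mol leaves 71.1 kcal/mol, against 71.1 kcal/mol computed: 0.0 kcal/mol apart, inside the margin.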